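`[CH:1]#[N+:3][CH2-:5].C/[N:8]=[CH:2]/CC(F)F`

Put a methyl group on C1 in place of hydrogen: what happens to the barrier, and what happens at the transition state to the two bonds being made? The hydrogen member is drawn as `[CH:1]#[N+:3][CH2-:5].C/[N:8]=[CH:2]/CC(F)F>>C[N:8]1[CH2:5][N:3]=[CH:1][C@H:2]1CC(F)F`, and the methyl member as `C[C:1]#[N+:3][CH2-:5].C/[N:8]=[CH:2]/CC(F)F>>C[C:1]1=[N:3][CH2:5][N:8](C)[C@@H:2]1CC(F)F`. The two differ at one position: the hydrogen on C1 of `[CH:1]#[N+:3][CH2-:5]` is replaced by a methyl group in `[CH2-:5][N+:3]#[C:1]C`. The partner `C/[N:8]=[CH:2]/CC(F)F` is the same in both and brings C2 and N8. C1-C2 is a new bond, C5-N8 is a new bond, C1-N3 drops to a double bond, and C2-N8 drops to a single bond. The product `C[N:8]1[CH2:5][N:3]=[CH:1][C@H:2]1CC(F)F` holds a five-membered ring. The group therefore stands directly on an atom that gains a bond, while C5 and N8 lie across the ring from it.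

Three things have to be known. Does the group alter the barrier at all? Does it reach only the bond at C1, or the bond at the other end too? And where does the step end?

Energies enter here, and what follows is electronic energy at ωB97M-V/def2-TZVP on geometries from B3LYP-D3(BJ)/def2-SVP in the gas phase wherever nothing else is named, with each barrier counted from the separated molecules. For the barrier itself, from the hydrogen member to the methyl member the barrier in electronic energy above the separated molecules at ωB97M-V/def2-TZVP//B3LYP-D3(BJ)/def2-SVP in the gas phase goes down by 1.8 kcal/mol, from 5.5 kcal/mol to 3.7 kcal/mol.

The transition states come next, and by bond order is meant the Wiberg bond order in the IAO basis, by charge the IAO charge, at B3LYP-D3(BJ)/def2-SVP. Where on the path do they stand? The transition state is early in both members. How do the two new bonds compare within the hydrogen member? At the transition state of the hydrogen member, C1-C2 and C5-N8 are about equally far along.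

The group sits on C1, and the bond to examine now is C1-C2. C1-C2 at the transition state of the hydrogen member, 2.31 Å, is longer than that bond at the transition state of the methyl member, 2.23 Å. Does the change reach the other end of the ring? C5-N8 at the transition state of the hydrogen member, 2.31 Å, is shorter than that bond at the transition state of the methyl member, 2.45 Å.

What charge do the reacting atoms carry? The charge on C1 at the transition state of the hydrogen member, -0.14 e, is more negative than that at the transition state of the methyl member, 0.06 e. Its partner atom offers this contrast: the charge on C2 at the transition state of the hydrogen member, 0.02 e, and that at the transition state of the methyl member, 0.01 e, are about the same. At the other new bond, the charge on N8 at the transition state of the methyl member, -0.35 e, is more negative than that at the transition state of the hydrogen member, -0.32 e.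

Where does each step end? The reaction energy in electronic energy between the separate, relaxed molecules of the two sides at ωB97M-V/def2-TZVP//B3LYP-D3(BJ)/def2-SVP in the gas phase for the hydrogen member, -66.3 kcal/mol, is higher than that for the methyl member, -69.2 kcal/mol.

Does the C5-N8 distance go along with the barrier here?

In this pair the lower barrier in electronic energy above the separated molecules at ωB97M-V/def2-TZVP//B3LYP-D3(BJ)/def2-SVP in the gas phase goes with the longer C5-N8 distance at the transition state.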